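`CO[C:11]1=[C:10](C)[C@H:2]2[CH:5]=[C:9](C(F)(F)F)[C@@H:3]1[C:8](=O)[O:6]2>>O=[C:8]=[O:6].CO[c:11]1[cH:3][c:9](C(F)(F)F)[cH:5][cH:2][c:10]1C`

`CO[C:9]1=[CH:5][C@H:2]2[O:6][C:8](=O)[C@@H:3]1[C:11](OC)=[C:10]2C>>CO[c:9]1[cH:5][cH:2][c:10](C)[c:11](OC)[cH:3]1.O=[C:8]=[O:6]`

Each of the two reactions drawn here, read from left to right, is a retro-Diels-Alder loss of carbon dioxide from the bicyclic adduct of a 2-pyrone and an alkyne.

The single change between the two structures is the group on C9: a trifluoromethyl group in the trifluoromethyl member, a methoxy group in the methoxy member. The rest of the drawing is shared. Each reactant is a bicyclic lactone, and its bridgeheads, C2 and C3, are joined by three two-atom bridges, so every ring of the bicycle has six atoms. Bridge one is the lactone link: O6 on C2, C8 on C3, with C8 carrying the carbonyl oxygen. Bridge two is the double bond between C10 and C11, with C10 bonded to C2 and carrying a methyl group, and C11 bonded to C3 and carrying a methoxy group. Bridge three is the double bond between C5 and C9, with C5 bonded to C2 and C9 bonded to C3.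

Note for both reactions: C3-C8 and C2-O6 break, and no bond forms between atoms that were apart. C8 and O6 go off with the carbonyl oxygen as carbon dioxide, and O6-C8 rises to a double bond. The carbon ring C2, C5, C9, C3, C11, C10 stays closed and ends up as the benzene ring of the second product, with the methyl group on C10, the methoxy group on C11 and the varied group on C9. Position of the varied group: C9 is next to a reacting atom, bonded directly to C3, where C3-C8 breaks. C9 itself is neither end of a breaking bond.

At 1.0 kcal/mol or less a gap counts as too close to call; the kind of energy and the medium stay the same throughout: electronic energy, in the gas phase; the geometries come from B3LYP-D3(BJ)/def2-SVP for both levels; either member's barrier starts from the reactant at its lowest located minimum.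

The trifluoromethyl member's barrier stands at 12.6 kcal/mol and the methoxy member's at 10.3 kcal/mol at B3LYP/def2-SVP, a gap of 2.3 kcal/mol with the methoxy member as the lower.

At B3LYP-D3(BJ)/def2-SVP the calculation gives 12.2 kcal/mol for the trifluoromethyl member and 9.8 kcal/mol for the methoxy member: the two lie 2.4 kcal/mol apart, and the methoxy member has the lower barrier.

From B3LYP/def2-SVP to B3LYP-D3(BJ)/def2-SVP the trifluoromethyl member's barrier moves by -0.4 kcal/mol and the methoxy member's by -0.5 kcal/mol; with its sign, as the methoxy member's barrier less the trifluoromethyl member's, the gap reads -2.3 kcal/mol and then -2.4 kcal/mol: a move of 0.1 kcal/mol.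

Among 329 counted pairs that 247 reactions of the class form, 0.3 kcal/mol is the median size of a barrier's move and 0.1 kcal/mol that of a gap's; eight of ten gaps move by 0.3 kcal/mol or less; 126 of the pairs have a gap that is called at B3LYP/def2-SVP: at B3LYP-D3(BJ)/def2-SVP the order is kept in 116 of these, turned round in none and too close to call in 10; this pair is among those counted.

When a further pair of the class is taken up, the gap at B3LYP-D3(BJ)/def2-SVP is estimated as the gap at B3LYP/def2-SVP, plus or minus 0.3 kcal/mol in eight cases of ten; against a gap's 0.1 kcal/mol, a barrier's own median move is 0.3 kcal/mol: twice as much or more; how true either level is lies outside these numbers.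

For this pair the gap's move is 0.1 kcal/mol: within the 0.3 kcal/mol that covers eight cases of ten; the order of the two holds, with the methoxy member the lower at B3LYP/def2-SVP as at B3LYP-D3(BJ)/def2-SVP.

How often such an estimate holds was counted on some computed cases of the class; for further cases it may hold less often.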